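What happens when these two molecules meet, `C[CH:1]=[N+:6]=[N-:4].CC[C:2](C)=[CH2:5]>>CC[C@@:2]1(C)[N:4]=[N:6][C@H:1](C)[CH2:5]1`, and how high is the barrier?

Start with what sits at the reacting atoms. In the diazo compound `C[CH:1]=[N+:6]=[N-:4]`, C1 carries a methyl group and one hydrogen, and it is joined to N6, the central nitrogen, which has the formal positive charge. N4 is the end nitrogen and has the formal negative charge. In the alkene `[CH2:5]=[C:2](C)CC`, C2 carries a methyl group and an ethyl group, and C5 is a methylene end with two hydrogens. C2 and C5 are joined by the double bond.

The step drawn here, read from left to right, is a 1,3-dipolar cycloaddition of a diazo compound to an alkene.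

Now take the bonds one at a time, with the labels in view. Two bonds form. The new bond C1-C5 joins the carbon of the diazo compound to the methylene end of the alkene. The new bond N4-C2 joins the end nitrogen to the carbon that carries the methyl and ethyl groups. C1-N6, drawn double in the diazo compound, drops to a single bond. C5-C2 also drops to a single bond. N6-N4 is drawn as a double bond on both sides of the arrow.

The product `CC[C@:2]1(C)[CH2:5][C@@H:1](C)[N:6]=[N:4]1` has a new five-membered ring, and N6 and N4 carry no formal charges in it. C1 now bears its methyl group, its hydrogen, N6 and C5. C2 now bears its methyl and ethyl groups, C5 and N4. C5 is a ring methylene, and C1 and C2 are drawn as stereocentres.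

Gas phase, electronic energies, barriers from the separated molecules; the geometries come from B3LYP-D3(BJ)/def2-SVP. At B3LYP/def2-SVP this step's barrier is 19.2 kcal/mol, at B3LYP-D3(BJ)/def2-SVP 12.0 kcal/mol: a move by -7.2 kcal/mol. Of its class 633 steps are computed alike: for them that move has a median of -8.4 kcal/mol, and eight of ten lie between -10.2 kcal/mol and -6.8 kcal/mol: this step lies inside that span. The barrier at B3LYP/def2-SVP with the class's median added came within 1.8 kcal/mol of the barrier at B3LYP-D3(BJ)/def2-SVP in eight of ten or more of these steps: allow for as much on a next step of the class. For this step too the sum came within the allowance: 10.8 kcal/mol, 1.2 kcal/mol from its barrier at B3LYP-D3(BJ)/def2-SVP.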